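A: Take the step as drawn: `CC(C)(C)[N+:7]([BH3-:1])=[C:9](C)C>>CC(C)(C)[N:7]([BH2:1])[CH:9](C)C`. On the left, N7 carries a tert-butyl group, is joined to B1 by a single bond and to C9 by a double bond, and bears the formal plus charge. The tert-butyl group holds three methyl groups on one carbon, and that carbon is bonded to N7. B1 bears the formal minus charge and holds three hydrogens, H1 among them. C9 carries two methyl groups and no hydrogen.

B: And on the right?

A: N7 still carries the tert-butyl group, and B1 and N7 stay bonded on both sides of the arrow. B1 holds two hydrogens and no formal charge. C9 now carries the former H1 beside its two methyl groups, and N7 has no formal charge.

B: Which bonds does that touch?

A: H1-C9 forms, B1-H1 breaks, and C9-N7 drops to a single bond. B1 and C9 both sit on N7, so H1 passes between two neighbours of N7. The methyl groups on C9 and the tert-butyl group change no bond as drawn. As drawn, from left to right, this step is a hydride shift from boron to carbon in the Lewis adduct of a borane and an imine. The step starts from the Lewis adduct of the borane and the imine, and the B-N bond stays; this calculation treats that adduct alone, in the gas phase.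

B: That leaves the numbers open. What do they rest on?

A: Energies are given in electronic energy at B3LYP-D3(BJ)/def2-SVP in the gas phase, unless something else is named, and a barrier is counted from the minimum at the reactant end of the path. The bond orders are of Wiberg's kind, in the IAO basis.

B: Then to the path. Where does the transition state lie?

A: The transition state comes at 20% of the stretch of the path in which the bonds change.

B: What do H1-C9 and B1-H1 show at that point?

A: At 20% of the stretch of the path in which the bonds change the electronic energy at B3LYP-D3(BJ)/def2-SVP in the gas phase is 21.2 kcal/mol above the minimum at the reactant end of the path, with H1-C9 at 1.92 Å (bond order 0.11), B1-H1 at 1.26 Å (0.79).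

B: How high is the barrier?

A: The calculation finds a 21.2 kcal/mol barrier in electronic energy above the minimum at the reactant end of the path at B3LYP-D3(BJ)/def2-SVP in the gas phase. Beside it stands a 20.4 kcal/mol barrier in electronic energy above the minimum at the reactant end of the path at ωB97M-V/def2-TZVP//B3LYP-D3(BJ)/def2-SVP in the gas phase.

B: How far have the bond changes come at the transition state?

A: Judged by how far the bond changes have come at the transition state, 15% on average (under 40% early, over 60% late), the transition state is early; the per cent of the stretch says where it lies on the way, which is another measure. The path runs in two stages through a single transition state, with no minimum between them.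

B: Turn to the product side of the transition state. What do H1-C9 and B1-H1 show there?

A: At 76% of the stretch of the path in which the bonds change the electronic energy at B3LYP-D3(BJ)/def2-SVP in the gas phase is 6.8 kcal/mol above the minimum at the reactant end of the path, with H1-C9 at 1.14 Å (bond order 0.77), B1-H1 at 1.72 Å (0.13). The point at 76% of that stretch is not the path's end: its energy stands 31.6 kcal/mol above the minimum at the product end of the path. The calculation gives a reaction energy of -24.8 kcal/mol in electronic energy between the minima at the two ends of the path at B3LYP-D3(BJ)/def2-SVP in the gas phase.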